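The reaction as drawn is `C/[N+:3]([O-:2])=[CH:1]/c1ccc(F)cc1.c1coc([C:4]#[CH:8])c1>>C[N:3]1[O:2][C:4](c2ccco2)=[CH:8][C@H:1]1c1ccc(F)cc1`. The nitrone carbon C1 carries a hydrogen and a 4-fluorophenyl ring. The nitrogen N3 carries a methyl group and the formal positive charge, and O2 carries the formal negative charge. In the alkyne, C4 bears a furan ring, and C8 is the terminal carbon with its hydrogen. Two bonds form, C1-C8 and O2-C4, while C1-N3 drops to a single bond and C4-C8 drops from a triple to a double bond. The ring that closes holds five atoms: C1, C8, C4, O2 and N3.

The second member is `C/[N+:3]([O-:2])=[CH:1]/c1ccccc1Cl.c1coc([C:4]#[CH:8])c1>>C[N:3]1[O:2][C:4](c2ccco2)=[CH:8][C@H:1]1c1ccccc1Cl`. The one change is the group on C1, where a 2-chlorophenyl ring replaces the 4-fluorophenyl ring. That group stands directly on an atom where a new bond forms. The fluorine sits at the para position of its ring, and the chlorine sits at the ortho position of its own.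

What should this change do? The forecaster reasoned that the decisive interaction would run from the alkyne's filled orbital to the nitrone's empty orbital. It expected the para fluorine to be a weak perturbation. It expected the ortho chlorine to lower the empty orbital more effectively, being close to C1. The forecaster argued that the ortho group would twist the ring out of the nitrone plane, and that twist should cost conjugation and leave C1 more willing to pyramidalize. The small alkyne end should add no penalty that would outweigh these gains. The forecaster concluded that the 2-chlorophenyl member would have the lower barrier, and it guessed the size of the gap.

Here the level is ωB97M-V/def2-TZVP//B3LYP-D3(BJ)/def2-SVP in the gas phase, energies are told in electronic energy and a barrier is measured from the separated molecules, save where something else is named. The blind forecast that the 2-chlorophenyl member would have the lower barrier holds: the barrier in electronic energy above the separated molecules at ωB97M-V/def2-TZVP//B3LYP-D3(BJ)/def2-SVP in the gas phase for the 2-chlorophenyl member, 14.1 kcal/mol, is lower than that for the 4-fluorophenyl member, 15.3 kcal/mol. In the calculation, the barrier in electronic energy above the separated molecules at ωB97M-V/def2-TZVP//B3LYP-D3(BJ)/def2-SVP in the gas phase of the 2-chlorophenyl member lies 1.2 kcal/mol below that of the 4-fluorophenyl member. As for the size of that gap, the blind forecast of 1.5 kcal/mol for the gap by which the 2-chlorophenyl member would lie below the other, both barriers taken in electronic energy above the separated molecules at ωB97M-V/def2-TZVP//B3LYP-D3(BJ)/def2-SVP in the gas phase, came out 0.3 kcal/mol too large, which counts as a hit.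

What do the two transition states look like? The change sits on C1. The bond to ask about next is C1-C8, and then O2-C4. By bond order is meant the Wiberg bond order in the IAO basis, at B3LYP-D3(BJ)/def2-SVP. The two members are about the same in the C1-C8 distance, the O2-C4 distance, the share of its change in bond order that C1-C8 has made and the share of its change in bond order that O2-C4 has made, all at the transition state. On the position of the saddle point along the path, the transition state is early in both members.

Where does each step end? The products are `CN1OC(c2ccco2)=C[C@H]1c1ccc(F)cc1` and `CN1OC(c2ccco2)=C[C@H]1c1ccccc1Cl`. The reaction energy in electronic energy between the separate, relaxed molecules of the two sides at ωB97M-V/def2-TZVP//B3LYP-D3(BJ)/def2-SVP in the gas phase for the 4-fluorophenyl member, -48.2 kcal/mol, is higher than that for the 2-chlorophenyl member, -50.4 kcal/mol.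

How far does the barrier gap hang on the level? The barrier in electronic energy above the separated molecules at B3LYP-D3(BJ)/def2-SVP in the gas phase for the 2-chlorophenyl member, 9.9 kcal/mol, is lower than that for the 4-fluorophenyl member, 11.0 kcal/mol.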